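What the forecaster could see was the drawing of the step, the list of bonds that change, the level and the medium. It could not see a single number from the calculation. The step as drawn is `C[C@H:2]1[CH:3]=[C:7](c2ccncc2)[CH2:4][S:6]1(=O)=O>>C/[CH:2]=[CH:3]/[C:7](c1ccncc1)=[CH2:4].O=[S:6]=O`.

As drawn, from left to right, this step is a cheletropic loss of sulfur dioxide from a 3-sulfolene to a diene.

What do the structures themselves say? The reactant is a five-membered ring with a sulfonyl group in it. S6 is bonded to C2, which carries the methyl group, and to C4, the methylene end. C3 and C7 share the ring double bond, and C7 carries the pyridine ring. On the product side stand an open chain and sulfur dioxide. C2-S6 and C4-S6 break, C2-C3 and C7-C4 rise to double bonds, and C3-C7 drops to a single bond.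

What should such a step cost, and what should its saddle point look like? The forecaster reasoned that both carbon-sulfur bonds would break in one event. The forecaster argued that the pyridine ring on C7 would extend the conjugation of the emerging diene and trim the barrier. It reasoned that breaking two bonds to carbon at once would still have its price. The barrier it expected came from weighing these two against each other.

The forecaster reasoned that the methyl group would help C2 carry the partial radical or cationic character of a loosening bond. It expected C2-S6 to be the more stretched of the two bonds at the saddle point. The forecaster pictured the ring bonds as partly broken and the diene as only partly conjugated there. It expected a central transition state.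

Is there a single saddle point between the two ends? The calculation locates a transition state with a single imaginary frequency of 248i cm-1. The path runs in one stage.

How high is that saddle point? Energies are given in electronic energy at ωB97M-V/def2-TZVP//B3LYP-D3(BJ)/def2-SVP in the gas phase, unless something else is named, and a barrier is counted from the minimum at the reactant end of the path. The calculation gives a barrier in electronic energy above the minimum at the reactant end of the path at ωB97M-V/def2-TZVP//B3LYP-D3(BJ)/def2-SVP in the gas phase that comes to 32.5 kcal/mol. The blind forecast of 33.0 kcal/mol for the barrier in electronic energy above the minimum at the reactant end of the path at ωB97M-V/def2-TZVP//B3LYP-D3(BJ)/def2-SVP in the gas phase was 0.5 kcal/mol too high, which counts as a hit. For the step as a whole, the computed figure is a reaction energy in electronic energy between the minima at the two ends of the path at ωB97M-V/def2-TZVP//B3LYP-D3(BJ)/def2-SVP in the gas phase that comes to 14.2 kcal/mol.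

How far has the bond at the methyl-bearing carbon stretched? The optimised structures have C2-S6 measuring 1.85 Å at the reactant end of the path and then C2-S6 measuring 2.45 Å at the transition state. The forecast of 2.50 Å for C2-S6 was 0.05 Å too long, which counts as a hit.

And the bond at the methylene end? Here the ring has C4-S6 measuring 1.83 Å at the reactant end of the path and then C4-S6 measuring 2.15 Å at the transition state. The forecast of 2.28 Å for C4-S6 was 0.13 Å too long, which counts as a hit.

What happens at the sulfur atom? By bond order is meant the Wiberg bond order in the IAO basis, by charge the IAO charge, at B3LYP-D3(BJ)/def2-SVP. The path opens with S6 with a charge of 1.90 e at the reactant end of the path and arrives at S6 with a charge of 1.52 e at the transition state.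

How does the motion across the saddle point divide between the two carbon-sulfur bonds? Of the stretching of the two breaking bonds in the imaginary mode, C2-S6 makes up 41%. The remaining share is the other bond's: of the stretching of the two breaking bonds in the imaginary mode, C4-S6 makes up 59%.

What is left of the bonds at the saddle point, and where does that place it on the path? The carbon chain of the coming diene has a C2-C3 bond order of 1.40 at the transition state, a C7-C4 bond order of 1.27 and a C3-C7 bond order of 1.44. Around sulfur the calculation has a C2-S6 bond order of 0.28 and a C4-S6 bond order of 0.44. C2-S6 has made 62% of its change in bond order, and C4-S6 has made 43% of its change in bond order. The two breaking bonds have made 53% of their change in bond order on average. The blind forecast that the transition state would be central holds: the saddle point is central.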